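Student: How far does the barrier of a step like this one move between two kinds of calculation, and what do I allow for on the next step of its kind?

Tutor: Start with the groups that the drawing puts on the reacting atoms: `C[C:5](N)=[O:3].C[C:7](=O)[O:8]O>>C[C:7](=O)[O:3][C:5](C)(N)[O:8]O`. In this step, as in every member of its class, two carbon-oxygen bonds form, a carbon-oxygen bond breaks and a carbon-oxygen double bond becomes a single bond; the members are steps that start from two molecules, all from a public data set and recomputed here. Of a structure only the changing bonds, and which of them have an atom in common, decide on membership; 10 non-hydrogen atoms is the largest member's size. The first molecule is acetamide. Its carbonyl carbon C5 carries a methyl group and an amino group, and it is doubly bonded to O3. The second molecule is peracetic acid. Its carbonyl carbon C7 carries a methyl group and a doubly bonded oxygen, and it is singly bonded to O8, which bears a hydroxyl group. Between the two molecules, O8-C5 forms and C7-O3 forms. C7-O8 breaks, and C5-O3 drops to a single bond. At the saddle point, C5, O3, C7 and O8 form a ring of four atoms. The product is a single molecule with two new bonds: C5 now bears O8 as well as O3, and O3 now bridges C5 and C7. The hydroxyl group on O8 makes a hydroperoxy group on C5, and the acetyl group on O3 ends at C7. Gas phase, electronic energies, barriers from the separated molecules; the geometries come from B3LYP-D3(BJ)/def2-SVP. From B3LYP/def2-SVP to B3LYP-D3(BJ)/def2-SVP this step's barrier goes from 38.9 kcal/mol to 33.3 kcal/mol: by -5.6 kcal/mol. Of its class 102 steps are computed alike: for them that move has a median of -4.5 kcal/mol, and eight of ten lie between -6.0 kcal/mol and -3.7 kcal/mol: this step lies inside that span. What carries over to a next step computed alike is the barrier at B3LYP/def2-SVP plus the class's median, with an allowance of 1.5 kcal/mol, as an estimate of the barrier at B3LYP-D3(BJ)/def2-SVP: the sum lay that near in eight of ten or more of the steps counted. This step itself: 38.9 kcal/mol at B3LYP/def2-SVP against 33.3 kcal/mol at B3LYP-D3(BJ)/def2-SVP, 5.6 kcal/mol apart; with the median added 34.4 kcal/mol, 1.1 kcal/mol apart: within the allowance. This step belongs to the 102 steps counted.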